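`CC(C)(C)O/[CH:5]=[CH:9]\[CH2:2][O:6][C:3]#[N:4]>>CC(C)(C)O[C@H:5]([CH:9]=[CH2:2])[N:4]=[C:3]=[O:6]`

`C1CCC(/[CH:5]=[CH:9]\[CH2:2][O:6][C:3]#[N:4])C1>>C1CCC([C@@H:5]([N:4]=[C:3]=[O:6])[CH:9]=[CH2:2])C1`

As drawn, from left to right, either reaction is a [3,3]-sigmatropic rearrangement of an allylic cyanate or thiocyanate to an isocyanate or isothiocyanate.

What stays the same in the tert-butoxy member and the cyclopentyl member is the reacting chain. C5 and C9 are joined by a double bond, C9 carries the methylene carbon C2, C2 is bonded to O6, and O6 bears the cyano group, in which C3 is triple-bonded to N4. Each reactant is an allylic cyanate, drawn with its changed group and C2 cis across the double bond. In both reactions a new bond N4-C5 forms and O6-C2 breaks. C9-C5 drops to a single bond, C2-C9 rises to a double bond, C3-O6 rises to a double bond, and the triple bond N4-C3 becomes a double bond. C5, C9, C2, O6, C3 and N4 are the reacting atoms, and at the transition state they form a ring of six atoms. The one group that is changed stands directly on C5, an atom that gains a bond. In the tert-butoxy member it is a tert-butoxy group, attached through its oxygen; in the cyclopentyl member it is a ring of five carbons, attached through one ring carbon. Each product is an isocyanate: C5 is bonded to hydrogen, to the changed group, to N4 of the isocyanate group and to C9 of a terminal vinyl group that ends in C2.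

Every barrier below is an electronic energy at B3LYP-D3(BJ)/def2-SVP; the energies in both media rest on the geometries optimised in the gas phase; at 1.0 kcal/mol or less a gap counts as too close to call; the zero of both barriers is the reactant at its lowest located minimum. For the tert-butoxy member the barrier in the gas phase is 9.4 kcal/mol, for the cyclopentyl member it is 15.0 kcal/mol, a gap of 5.6 kcal/mol with the tert-butoxy member as the lower. In a conductor-like polarizable continuum model of toluene, the tert-butoxy member has a barrier of 7.9 kcal/mol and the cyclopentyl member one of 13.9 kcal/mol: the two lie 6.0 kcal/mol apart, and the tert-butoxy member has the lower barrier. The barriers move by -1.5 kcal/mol for the tert-butoxy member and by -1.1 kcal/mol for the cyclopentyl member between the gas phase and the conductor-like model of toluene; the gap, the cyclopentyl member's barrier less the tert-butoxy member's, goes from +5.6 kcal/mol to +6.0 kcal/mol: a move of 0.4 kcal/mol. With 206 pairs of 148 reactions of this class counted, barriers move by 0.6 kcal/mol in the median, gaps by 0.4 kcal/mol, each taken without its sign; in eight of ten pairs the gap moves by 1.1 kcal/mol at most; the order that is called in the gas phase, in 141 pairs, stands in the conductor-like model of toluene in 137, is turned round in none and is too close to call in 4; this pair is one of those counted. If a further pair of this class is in question, the gap in the conductor-like model of toluene is usually found within 1.1 kcal/mol of the gap in the gas phase; a single barrier moves further, though by less than twice as much: 0.6 kcal/mol in the median against 0.4 kcal/mol; these numbers are on the change of medium alone, not on how true the continuum model is. Here the gap moves by 0.4 kcal/mol and so lies within the 1.1 kcal/mol that eight of ten keep; the order of the two holds, with the tert-butoxy member the lower in the gas phase as in the conductor-like model of toluene.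

How often such an estimate holds was counted on some computed cases of the class; for further cases it may hold less often.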